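In `CO[CH2:2][C@@H:4](C=O)[O:6][C:7](SC)=[S:3]>>CO/[CH:2]=[CH:4]\C=O.CS[C:7](=[O:6])[SH:3]`, H2-S3 has to be made, and C2-H2 and C4-O6 have to be broken. The step drawn here, read from left to right, is a Chugaev elimination.

The reactant is a three-carbon aldehyde whose chain runs from the formyl carbon through C4 to C2. It carries a methoxy group on C2 and, on C4, the oxygen O6 of a methyl xanthate group. C7 is the central carbon of that group and holds O6, the thione sulfur S3 and a methylthio group. C2 bears two hydrogens, one of which is H2. C4 bears one hydrogen and the formyl group, and it is a stereocentre as drawn. H2 passes from C2 to S3, and C4-O6 breaks. C2-C4 rises to a double bond, O6-C7 rises to a double bond, and C7-S3 drops to a single bond. The six atoms H2, C2, C4, O6, C7 and S3 form the ring of the transition state. The product side has two molecules. One is an unsaturated aldehyde, with the methoxy group on C2 and the formyl group on C4 of the new double bond. The other is a methyl ester of dithiocarbonic acid, in which C7 holds the carbonyl oxygen O6, the thiol sulfur S3 with the former H2, and the methylthio group.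

Electronic energies in the gas phase are used throughout; each reaction energy is taken between the separate, relaxed molecules of the two sides; both levels are run on one set of geometries, from B3LYP-D3(BJ)/def2-SVP. This step's reaction energy reads 3.8 kcal/mol at B3LYP-D3(BJ)/def2-SVP and -1.8 kcal/mol at B3LYP-D3(BJ)/def2-TZVP; that is a shift of -5.6 kcal/mol; so the reaction energy changes sign with the level. Over 224 counted steps of this class, the median shift is -6.0 kcal/mol and eight of ten fall between -7.4 kcal/mol and -5.0 kcal/mol; among those counted, this step lies inside that span. On a further step of the class, its reaction energy at B3LYP-D3(BJ)/def2-SVP less 6.0 kcal/mol stands for the one at B3LYP-D3(BJ)/def2-TZVP, allowing 1.4 kcal/mol (how far that span reaches from its median); that margin is on the change of level alone. Applied to this step, the rule turns 3.8 kcal/mol into -2.2 kcal/mol (less 6.0 kcal/mol); at B3LYP-D3(BJ)/def2-TZVP the calculation gives -1.8 kcal/mol, a gap of 0.4 kcal/mol, inside the margin; taken over unchanged, the value at B3LYP-D3(BJ)/def2-SVP would lie 5.6 kcal/mol from the one at B3LYP-D3(BJ)/def2-TZVP. This step's reaction energy is better taken from ωB97M-V/def2-TZVP, which on the same geometries gives +3.4 kcal/mol. In electronic energy the step is therefore uphill, not downhill.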